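A: Take `C[C:2]1=[N:9][C@H:8](C)[CH2:3]1>>C[C:2](/[N:9]=[CH:8]/C)=[CH2:3]` and read the groups off it. C2 carries a methyl group, C8 carries a methyl group and one hydrogen, C3 is a methylene with two hydrogens, and N9 carries no hydrogen at all.

B: And the skeleton around those four atoms?

A: A four-membered ring, running C2, N9, C8, C3 and back to C2. The double bond of the ring is C2-N9; the other three ring bonds are single. C8 is the one stereocentre as drawn.

B: Then the methyl groups stand on the two ring atoms bonded to N9, and C3 is the ring atom with no bond to N9. Which bond is missing from the product?

A: Compare the two sides. The product is an open chain, C3, C2, N9, C8, so the ring has opened at one place: C3-C8 breaks.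

B: What happens to the double bond already there?

A: C2-N9 drops to a single bond. C3-C2 rises to a double bond. N9-C8 rises to a double bond.

B: So one bond breaks, no new bond forms, and the chain holds two double bonds linked through N9. Does any hydrogen change place?

A: None does. C3 keeps both its hydrogens and becomes the methylene end of the chain, C8 keeps its hydrogen and its methyl group at the other end, and the methyl group on C2 stays on an inner atom of the chain. C8 stops being a stereocentre, and the product is drawn as a single isomer about N9-C8.

B: How high is the barrier to this opening?

A: Each number in a solvent rests on single points at the gas-phase geometries, in electronic energy at B3LYP-D3(BJ)/def2-SVP, and is set against the gas phase; the barrier is counted from the minimum at the reactant end of the path; up to 0.5 kcal/mol counts as about the same. The ring opening has a barrier of 33.3 kcal/mol in the gas phase.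

B: With the conductor-like model, acetonitrile raises the barrier by 0.4 kcal/mol; toluene raises it by 0.2 kcal/mol: both count as about the same as in the gas phase.

A: With SMD, acetonitrile raises the barrier by 1.2 kcal/mol; toluene raises it by 0.9 kcal/mol.

B: For acetonitrile SMD leaves the barrier 0.8 kcal/mol above the conductor-like model's, the larger of the two gaps between the models.

A: By charge is meant the IAO charge.

B: The labelled atoms are C2, C3, C8 and N9, the atoms of the drawn ring, and at them C3-C8 breaks, C3-C2 rises to a double bond, N9-C8 rises to a double bond and C2-N9 drops to a single bond.

A: Signs aside, the labelled atoms bear 0.11 e more charge at the transition state than at the reactant end of the path. In every 100 steps computed alike whose labelled atoms bear over 0.10 e more charge, signs aside, at the transition state, acetonitrile in the conductor-like model lowers the barrier in 64, raises it in 16 and leaves it about the same in 20: this step belongs to the 20 with about the same barrier; in SMD acetonitrile raises this step's barrier.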